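`C[C@H:7]([N:3](N)N)[CH2:1][OH:6]`

Start with what the drawing shows and trust nothing else yet. C7 carries a methyl group and N3, and N3 in turn carries two further nitrogens. The neighbouring carbon C1 is a methylene that carries the hydroxyl oxygen O6. The reaction as drawn is `C[C@H:7]([N:3](N)N)[CH2:1][OH:6]>>C[C@@H:7]([OH:6])[CH2:1][N:3](N)N`. Read the two sides against each other: C7-N3 and C1-O6 break, C1-N3 and C7-O6 form, and the nitrogen and the oxygen have traded carbons.

What would one expect from these structures alone? The forecaster reasoned that both carbons would have to become partly pentacoordinate. It reasoned that a neutral hydroxyl would be a poor leaving group, and that the exchange would be costly. The forecaster thought that the lone pair on N3 would make it the better nucleophile. C7-N3 was expected to lengthen first as N3 slid toward C1. Only then should O6 follow. So C7-N3 should change ahead of C7-O6, and the path should run in two stages, with nitrogen migration and then oxygen migration. The forecaster assumed that the two ends would be of similar stability, and it expected a transition state central in geometry.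

Now to the calculation, where what follows is electronic energy at B3LYP-D3(BJ)/def2-SVP in the gas phase wherever nothing else is named, with each barrier counted from the minimum at the reactant end of the path. Bond orders are Wiberg bond orders in the IAO basis and charges are IAO charges.

Where, then, does the summit of this exchange lie? The transition state comes at 49% of the stretch of the path in which the bonds change. And what actually binds C1 and C7 to N3 and O6 at that summit? 49% into the stretch of the path in which the bonds change, the electronic energy at B3LYP-D3(BJ)/def2-SVP in the gas phase stands at 90.4 kcal/mol above the minimum at the reactant end of the path; C1-N3 is 1.77 Å long (bond order 0.56), C7-O6 is 2.13 Å long (0.25), C1-O6 is 2.07 Å long (0.29), C7-N3 is 1.82 Å long (0.52).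

How high is the summit? The calculation reports a barrier in electronic energy above the minimum at the reactant end of the path at ωB97M-V/def2-TZVP//B3LYP-D3(BJ)/def2-SVP in the gas phase that comes to 90.1 kcal/mol, and on the path itself a barrier in electronic energy above the minimum at the reactant end of the path at B3LYP-D3(BJ)/def2-SVP in the gas phase that comes to 90.4 kcal/mol. The blind forecast of 50.0 kcal/mol for the barrier in electronic energy above the minimum at the reactant end of the path at B3LYP-D3(BJ)/def2-SVP in the gas phase came out 40.4 kcal/mol too low.

On the position of the saddle point, the blind forecast that the transition state would be central holds: the four forming and breaking bonds have made 50% of their change in bond order at the transition state, on average: by that measure (under 40% early, over 60% late) it is central; where it lies on the way, in per cent of the stretch, is another measure.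

What sequence do the two bonds at O6 keep? Along the path C1-O6 changes before C7-O6. Turning to C7-N3 set against C7-O6, the blind forecast that C7-N3 would change before C7-O6 along the path has the numbers leaning in its favour: they put C7-N3 ahead, though not by enough on every measure for a firm call. The forecast that the path would run in two stages does not hold: along the path the bonds change in one stage.

What remains of C1-O6 and C7-N3 once the stretch runs out? 100% into the stretch of the path in which the bonds change, the electronic energy at B3LYP-D3(BJ)/def2-SVP in the gas phase stands at 27.6 kcal/mol above the minimum at the reactant end of the path; C1-N3 is 1.47 Å long (bond order 0.95), C7-O6 is 1.65 Å long (0.85), C1-O6 is 2.32 Å long (0.02), C7-N3 is 2.21 Å long (0.05). At 100% of that stretch the path is not yet at its end: the energy there lies 30.1 kcal/mol above the minimum at the product end of the path. The step as a whole carries a reaction energy in electronic energy between the minima at the two ends of the path at B3LYP-D3(BJ)/def2-SVP in the gas phase that comes to -2.5 kcal/mol.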